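What do the drawn structures show? The reactants are `C[C:4](=O)[OH:7]` and `C=[C:6]=[C:2](C)C`. In the acid, C4 bears a methyl group, a carbonyl oxygen and the hydroxyl oxygen O7. In the allene, C6 is the central carbon, doubly bonded on one side to a methylene end and on the other to C2, which bears two methyl groups. The product is one molecule, `C=[C:6]([OH:7])[C:2](C)(C)[C:4](C)=O`.

Which bonds must change? C4-C2 forms, O7-C6 forms, and C4-O7 breaks. C2-C6 drops to a single bond. The hydrogen on O7 is bonded to O7 on both sides. The four reacting atoms C4, O7, C6 and C2 form a ring of four atoms at the transition state.

What would one expect from the structures alone? The forecaster reasoned that a strong carbon-oxygen bond has to be cut inside a small ring with no favourable orbital interaction, so it expected a very high barrier. It thought that acylium-like character on C4 and the lone pairs on O7 could ease this only slightly. The forecaster argued that C4 would become electrophilic enough for attack only once it had released the hydroxyl group, so C4-O7 should be strongly stretched at the saddle point. The forecaster expected the new bond to C2 to be long there, since that carbon carries two methyl groups. It therefore guessed that C4-O7 would be further along than C4-C2 at the saddle point.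

The energies are electronic energies at B3LYP-D3/TZVP in the gas phase, each side as the set optimised it, each molecule on its own: the energies and the saddle point come from the RGD1 data set, which assigned the saddle point to this reaction with a trained classifier and reports no path followed from it at a DFT level. Ours are the bond orders (Wiberg, IAO basis) and the IAO charges, at B3LYP-D3(BJ)/def2-SVP on the set's geometries.

How long are the three bonds in the ring? The optimised saddle point has C4-C2 at 1.98 Å and O7-C6 at 1.92 Å and C4-O7 at 1.63 Å at the transition state. On the forming carbon-carbon bond: the forecast of 2.10 Å for C4-C2 is 0.12 Å longer than the calculated value and counts as a hit. The forecast of 2.00 Å for C4-O7 is 0.37 Å longer than the calculated value.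

How far has each bond come? By bond order, C4-C2 stands at 47% of its change in bond order, and C4-O7 stands at 43% of its change in bond order. For the third bond, O7-C6 stands at 35% of its change in bond order. As to these shares for the two bonds at C4, the blind forecast that C4-O7 would be further along than C4-C2 at the transition state stays open: the calculation does not settle it. Over the whole ring, the three forming and breaking bonds have made 42% of their change in bond order on average at the transition state, and the transition state is central.

How high is the barrier? The calculation finds a 49.9 kcal/mol barrier above the separate reactants. The blind forecast of 80.0 kcal/mol for the barrier lies 30.1 kcal/mol over the calculated value.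

How do the two sides compare? The step comes with a -19.5 kcal/mol reaction energy. The way back meets a reverse barrier of 69.4 kcal/mol above the product. A second calculation, at the more reliable ωB97M-V/def2-TZVP//B3LYP-D3(BJ)/def2-SVP and with each molecule at its lowest located minimum, gives this step a forward barrier of 57.3 kcal/mol.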